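The forecaster could see the structures and the bonds that change, and it could see no number of the calculation. So what does the drawing offer? The reaction as drawn is `c1(ccc(cc1)NC[C@H]1CN(CC12CN(c1cc(cc(c1)F)F)C2)C(=O)Cc1[n:1][c:4]c(OC[CH:9]=[CH2:7])cn1)F>>c1c(cc(F)cc1N1CC2([C@@H](CNc3ccc(F)cc3)CN(C(=O)Cc3[n:1][c:4]4c(OC[CH:9][CH2:7]4)cn3)C2)C1)F`. The change drawn is an attack of an aryl radical on an allyl group that makes a six-membered ring. In the reactant the unpaired electron lies on C4, a ring carbon beside N1, and the allyl group hangs on the ether oxygen of the neighbouring ring carbon. C7 is the terminal alkene carbon and C9 the inner one. The bond C7-C4 forms, C7-C9 drops to a single bond, and in the product C9 bears the unpaired electron.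

How high should the barrier be, and how long should the forming bond be at the transition state? The forecaster reasoned that the radical at C4 would be very reactive. It reasoned that trading a carbon-carbon pi bond for a strong bond to a ring carbon would release much energy, and that this should pull the barrier down. The forecaster expected the neighbouring ring nitrogen to make the radical more electrophilic, which should help slightly. The forecaster thought the short tether would have to bend for C7 to reach the radical's orbital, and that this bending should push the barrier up. It concluded that the barrier should lie somewhat above that of a simple intermolecular addition of an aryl radical. The forecaster expected an early transition state with a long forming bond, and it thought the tether should shorten that bond slightly.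

What scale does an energy need? The zero is the reactant-side minimum, in gas-phase electronic energy. The source of both geometries and energies is a neural network potential named OrbMol v2. How high is the climb? The closure faces a 9.4 kcal/mol barrier. The blind forecast of 7.5 kcal/mol for the barrier lies 1.9 kcal/mol under the calculated value. And what separates the two sides of the step? The calculation gives a reaction energy of -33.9 kcal/mol, between the minima at either end. The barrier rests on a single initial conformer.

That leaves the geometry, and each changing bond has to be asked about in turn. The alkene bond of the allyl group appears as C7-C9 at 1.32 Å in the path's first minimum, C7-C9 at 1.35 Å at the saddle and C7-C9 at 1.48 Å in the path's last minimum. The ring bond beside the radical carbon appears as N1-C4 at 1.27 Å at the path's reactant end, N1-C4 at 1.29 Å in the transition state and N1-C4 at 1.33 Å at the end of the path. What remains is the new bond. The finished bond appears as C7-C4 at 1.50 Å at the path's product end. And how far apart are the two atoms at the transition state? The computation finds C7-C4 measuring 2.26 Å at the saddle. The forecast of 2.30 Å for C7-C4 is 0.04 Å longer than the calculated value. The potential approximates ωB97M-V in def2-TZVPD.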